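Two bonds have to be made in `C/[N+:9]([CH2-:5])=[CH:1]/C.COC[N:4]=[CH2:7]>>COC[N:4]1[C@@H:1](C)[N:9](C)[CH2:5][CH2:7]1`: C1-N4 and C5-C7. Nothing has to be cut outright. C1-N9 drops to a single bond, and N4-C7 drops to a single bond. As drawn, from left to right, this step is a 1,3-dipolar cycloaddition of an azomethine ylide to an imine.

Take the two partners one at a time, the way I would read them off a reaction scheme. The dipole is `[CH2-:5]/[N+:9](C)=[CH:1]\C`. Its middle atom N9 carries the positive formal charge and a methyl group. C5 is a methylene end with the negative formal charge. C1 carries a methyl group and a hydrogen, and it is tied to N9 by the double bond. The imine is `[CH2:7]=[N:4]COC`. Its nitrogen N4 carries the methoxymethyl group, and C7 is a methylene end. The oxygen of that group stands one carbon away from N4, and no bond to it is drawn as changing.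

Each end of the dipole meets one end of the imine: C1 goes to N4, and C5 goes to C7. What comes out is `COC[N:4]1[CH2:7][CH2:5][N:9](C)[C@@H:1]1C`. That product holds a five-membered ring and carries no formal charges. The new ring runs N4, C1, N9, C5, C7 and back to N4. N9 keeps its methyl group, N4 keeps the methoxymethyl group, and C1 is now a stereocentre.

For a planner, that drawing leaves a height and a place on the path to pin down. The transition state in the calculation has a ring of five reacting atoms and is endo: the methoxymethyl group on N4 points to the side of N9. The path has a single stage.

For the numbers, energies are given in electronic energy at B3LYP-D3(BJ)/def2-SVP in the gas phase and a barrier is counted from the complex of the two partners, unless something else is named. Also, by bond order is meant the Wiberg bond order in the IAO basis.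

Look in the calculation at C1 and N4, and at C5 and C7: the point at 1% of the stretch of the path in which the bonds change has an electronic energy at B3LYP-D3(BJ)/def2-SVP in the gas phase of 0.8 kcal/mol above the complex of the two partners, with 2.71 Å for C1-N4 (bond order 0.09), 2.64 Å for C5-C7 (0.16).

Where does the transition state lie? The transition state comes at 29% of the stretch of the path in which the bonds change.

How high is it? In the calculation the climb comes to a 2.6 kcal/mol barrier at B3LYP-D3(BJ)/def2-SVP in the gas phase, in electronic energy, above the complex of the two partners, next to a 3.1 kcal/mol barrier at ωB97M-V/def2-TZVP//B3LYP-D3(BJ)/def2-SVP in the gas phase, in electronic energy, above the complex of the two partners.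

Is it early or late for C1-N4 and C5-C7? At the transition state the two forming bonds stand, on average, at 24% of their change in bond order; under 40% counts as early and over 60% as late, so it is early; the per cent of the stretch measures something else, the place on the way.

How do C1-N4 and C5-C7 stand near the close of the stretch? The point at 99% of the stretch of the path in which the bonds change has an electronic energy at B3LYP-D3(BJ)/def2-SVP in the gas phase of 38.8 kcal/mol below the complex of the two partners, with 1.55 Å for C1-N4 (bond order 0.93), 1.58 Å for C5-C7 (0.96).

At 99% of that stretch the path is not yet at its end: the energy there lies 13.2 kcal/mol above the minimum at the product end of the path. The calculation gives a reaction energy of -52.0 kcal/mol at B3LYP-D3(BJ)/def2-SVP in the gas phase, in electronic energy, between the minima at the two ends of the path.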